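A forecaster working blind on this step could see the two structures, the bonds that change, the level of theory, the medium and the question asked; it could see no number of the calculation. The step as drawn is `Clc1cccc([N:5]=[N+:4]=[N-:2])c1.C1CC1[C:3]#[CH:1]>>Clc1cccc(-[n:5]2[n:4][n:2][cH:1][c:3]2C2CC2)c1`. As drawn, from left to right, this step is a 1,3-dipolar cycloaddition of an azide to an alkyne. Partner A is `[N-:2]=[N+:4]=[N:5]c1cccc(Cl)c1`, which bears N2, N4 and N5, and partner B is `[CH:1]#[C:3]C1CC1`, which bears C1 and C3. In partner A, N5 is the nitrogen bonded to the chlorinated benzene ring, N4 stands in the middle of the chain and N2 is the terminal nitrogen. The chlorine stands meta to the azide on that ring. In partner B, C3 carries the cyclopropyl group and C1 is the terminal alkyne carbon with its hydrogen. Two bonds form, N5-C3 and N2-C1. The product is a five-membered ring of three nitrogen atoms and two carbon atoms, and the benzene ring and the cyclopropyl group stand on neighbouring ring atoms.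

The forecaster reasoned that the neighbouring aryl and cyclopropyl groups should raise the barrier. It argued that the chlorine should lower the occupied orbitals of the azide a little. It judged that the alkyne would be unactivated and weakly matched to the azide. The forecaster concluded that these points should decide the height of the barrier above the complex of the two partners. For the geometry, the forecaster expected the two new bonds to differ in length. It expected N2-C1 to be the shorter of the two, since it mistook N2 for the more nucleophilic end, which in an azide is the substituted nitrogen, and since C1 should be the more accessible end of the alkyne. It thought that N5-C3 should trail, since that bond would join two substituted atoms. The forecaster reasoned that the step should be strongly exothermic, since it would form two sigma bonds from pi bonds. It concluded that the transition state should be early, with both forming bonds still long and the azide only modestly bent.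

Turning to the calculation, the path has a single stage. In what comes next, unless something else is named, an energy here is an electronic energy at ωB97M-V/def2-TZVP on geometries from B3LYP-D3(BJ)/def2-SVP in the gas phase and a barrier is counted from the complex of the two partners. One figure for the climb is a 12.8 kcal/mol barrier in electronic energy above the separated molecules at B3LYP-D3(BJ)/def2-SVP in the gas phase. Under the stated convention the calculation arrives at a 25.0 kcal/mol barrier in electronic energy above the complex of the two partners at ωB97M-V/def2-TZVP//B3LYP-D3(BJ)/def2-SVP in the gas phase. The blind forecast of 26.0 kcal/mol for the barrier in electronic energy above the complex of the two partners at ωB97M-V/def2-TZVP//B3LYP-D3(BJ)/def2-SVP in the gas phase came out 1.0 kcal/mol too high, which counts as a hit. The step as a whole has a -65.2 kcal/mol reaction energy in electronic energy between the minima at the two ends of the path at ωB97M-V/def2-TZVP//B3LYP-D3(BJ)/def2-SVP in the gas phase. The cost of reshaping the partners comes next, and the electronic distortion energy of partner A at B3LYP-D3(BJ)/def2-SVP in the gas phase, 19.8 kcal/mol, is larger than that of partner B, 7.9 kcal/mol. Beside these costs stands an electronic interaction energy of -15.0 kcal/mol between the two distorted partners at the transition state at B3LYP-D3(BJ)/def2-SVP in the gas phase. In the frontier orbitals, the gap from the HOMO of partner B to the LUMO of partner A at B3LYP-D3(BJ)/def2-SVP, 5.5 eV, is smaller than the gap from the HOMO of partner A to the LUMO of partner B at B3LYP-D3(BJ)/def2-SVP, 7.5 eV.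

The geometry of the saddle point is the next question. The optimised structure has N2-C1 at 2.08 Å at the transition state. The forecast of 2.15 Å for N2-C1 came out 0.07 Å too long, which counts as a hit. The same structure has N5-C3 at 2.31 Å. The forecast of 2.30 Å for N5-C3 came out 0.01 Å too short, which counts as a hit. For comparison, the ring closes with N2-C1 at 1.36 Å at the product end of the path and N5-C3 at 1.37 Å.

For the bonding at the saddle point, by bond order is meant the Wiberg bond order in the IAO basis, by charge the IAO charge, at B3LYP-D3(BJ)/def2-SVP. The bond order of N2-C1 at the transition state, 0.35, is larger than that of N5-C3, 0.22. Inside the two partners the calculation has a bond order of 2.10 for N4-N2 at the transition state and a bond order of 2.50 for C3-C1. At N5 the path runs from a charge of -0.26 e on N5 at the reactant end of the path to a charge of -0.20 e on N5 at the transition state. At N2 it runs from a charge of -0.16 e on N2 at the reactant end of the path to a charge of -0.13 e on N2 at the transition state. On the alkyne side, C3 goes from a charge of -0.02 e on C3 at the reactant end of the path to a charge of 0.01 e on C3 at the transition state. C1 goes from a charge of -0.26 e on C1 at the reactant end of the path to a charge of -0.22 e on C1 at the transition state. Across the two partners, partner A has taken up 0.08 e of charge at the transition state, and partner B has given up 0.08 e of charge at the transition state.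

How far have the two new bonds come at this point? N2-C1 stands at 26% of its change in bond order at the transition state, and N5-C3 stands at 18% of its change in bond order. The two forming bonds have made 22% of their change in bond order on average. The blind forecast that the transition state would be early holds: this is an early transition state.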